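Here is today's case, with its labels: `Fc1cccc(/[CH:9]=[CH:4]/[CH2:2][O:3][CH:6]=[CH2:5])c1>>Fc1cccc([C@@H:9]([CH2:5][CH:6]=[O:3])[CH:4]=[CH2:2])c1`. Start with the groups on the reacting atoms. What does C9 carry? It carries one hydrogen and an aromatic ring with a fluorine meta to the chain, and a trans double bond joins it to C4. C4 has one hydrogen and is bonded to the methylene carbon C2. C2 is bonded to O3, so you are looking at an ether oxygen. What stands on the other side of that oxygen? A vinyl group: O3 is bonded to C6, C6 has one hydrogen, and a double bond joins C6 to the terminal methylene carbon C5. So the reactant is an allyl vinyl ether, and C5, C6, O3, C2, C4 and C9 run in one chain of six atoms with a double bond at each end.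

Now read the product. C9 still holds its aromatic ring and its hydrogen, and it now carries a vinyl group built from C4 and C2. Its fourth bond goes to C5, and C5 is bonded to C6, an aldehyde carbon with a double bond to O3.

Which bonds must change to get there? C5-C9 forms, and it joins the two ends of the chain. O3-C2 breaks, and the ether is gone. C6-O3 rises to a double bond, and C5-C6 drops to a single bond. On the allyl side, C2-C4 rises to a double bond, and C4-C9 drops to a single bond. All six changes belong to the same step, and at the saddle point the reacting atoms form a ring of six atoms, in the shape of a boat.

How high does that saddle point stand above the reactant? No structure was relaxed in a solvent: each number there rests on single points at the gas-phase geometries and is set against the gas phase; energies are electronic, at B3LYP-D3(BJ)/def2-SVP, the barrier counted from the minimum at the reactant end of the path; 0.5 kcal/mol or less counts as about the same. For this rearrangement the calculation finds a barrier of 30.6 kcal/mol in the gas phase. For acetonitrile, the conductor-like model lowers the barrier by 1.5 kcal/mol; SMD lowers it by 1.0 kcal/mol. For toluene, the conductor-like model lowers the barrier by 0.8 kcal/mol; SMD lowers it by 0.5 kcal/mol: the second counts as about the same as in the gas phase. Acetonitrile leaves the barrier 0.7 kcal/mol below where toluene leaves it, both in the conductor-like model. The charges are IAO charges. The labelled atoms are C2, O3, C4, C5, C6 and C9, the six atoms of the drawn chain: C5-C9 forms, O3-C2 breaks, C6-O3 rises to a double bond, C2-C4 rises to a double bond, C5-C6 drops to a single bond and C4-C9 drops to a single bond. The labelled atoms bear 0.18 e more charge, whatever its sign, at the transition state than at the reactant end of the path. In every 100 steps computed alike whose labelled atoms bear over 0.10 e more charge, signs aside, at the transition state, acetonitrile in the conductor-like model lowers the barrier in 64, raises it in 16 and leaves it about the same in 20: this step belongs to the 64 with the lower barrier; in SMD acetonitrile lowers this step's barrier.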